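`C[C@@H:2]1[CH:1]=[CH:3][S:8]1>>C/[CH:2]=[CH:1]/[CH:3]=[S:8]`

`Fc1ccc([C@H:2]2[CH:1]=[CH:3][S:8]2)cc1>>Fc1ccc(/[CH:2]=[CH:1]/[CH:3]=[S:8])cc1`

The two reactions shown share their class: either one, taken from left to right as drawn, is a four-electron ring opening of a 2H-thiete.

In both reactions the same four atoms carry the change, C2, C1, C3 and S8, and each side of the arrow holds one molecule. On the left-hand side that molecule is a four-membered ring with one sulfur atom and three carbon atoms. Within it, C1 and C3 are joined by a double bond, C3 is bonded to S8, and S8 is bonded to C2, which closes the ring through its bond to C1. On the right-hand side the ring is gone, and an open chain links C2, C1, C3 and S8 in that order. The S8-C2 bond breaks. S8-C3 rises to a double bond, C1-C2 rises to a double bond, and C3-C1 drops to a single bond. The one group changed from one member to the other stands on C2: a methyl group in the methyl member, a 4-fluorophenyl group in the 4-fluorophenyl member. On each side it sits directly on C2, an atom whose bonds change: a ring atom bonded to S8 on the left-hand side, and on the right-hand side the atom at the opposite end of the chain from S8.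

Reaction energies are ranked with their signs, the more negative being the lower, and not ranked at 1.0 kcal/mol or less apart; neither the kind of energy nor the medium changes: each number is an electronic reaction energy in the gas phase; right-hand side less left-hand side, taken between the reactant and the product, each at its lowest located minimum: that is either member's reaction energy; reactants and products keep the structures optimised at B3LYP-D3(BJ)/def2-SVP, at whichever level their energy is computed.

The methyl member's reaction energy at B3LYP-D3(BJ)/def2-SVP amounts to -11.0 kcal/mol, the 4-fluorophenyl member's to -14.7 kcal/mol; the two differ by 3.7 kcal/mol, with the 4-fluorophenyl member the lower.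

For the reaction energy at ωB97M-V/def2-TZVP the calculation returns -5.1 kcal/mol for the methyl member and -7.1 kcal/mol for the 4-fluorophenyl member; the difference comes to 2.0 kcal/mol, and the lower value belongs to the 4-fluorophenyl member.

Subtracting the methyl member's reaction energy from the 4-fluorophenyl member's gives the energy of a formal exchange: the 4-fluorophenyl member's reaction forwards, the methyl member's backwards.

As the level changes, the methyl member's reaction energy shifts by +5.9 kcal/mol, the 4-fluorophenyl member's by +7.6 kcal/mol; the difference reads -3.7 kcal/mol at B3LYP-D3(BJ)/def2-SVP and -2.0 kcal/mol at ωB97M-V/def2-TZVP and so changes by 1.7 kcal/mol.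

For 54 pairs from 45 reactions of the class, the median sizes are 6.2 kcal/mol for the shift of a reaction energy and 1.0 kcal/mol for the change of a difference; in eight pairs out of ten the change stays at 1.8 kcal/mol or less; ranking is possible at B3LYP-D3(BJ)/def2-SVP for 40 pairs: at ωB97M-V/def2-TZVP the ranking comes out the same in 35, opposite in none, too close to call in 5; this pair is part of that count.

If a further pair from the class is to be judged, the difference at B3LYP-D3(BJ)/def2-SVP is kept as the estimate at ωB97M-V/def2-TZVP, with 1.8 kcal/mol either way covering eight cases out of ten; the lower member stays the lower in 35 of 40 pairs that can be ranked; single reaction energies are shifted at least twice as much, 6.2 kcal/mol against 1.0 kcal/mol in the median; the counts compare one setting with the other and give no verdict on either level.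

This pair's own difference changes by 1.7 kcal/mol between the two settings, within the rule's 1.8 kcal/mol; and the 4-fluorophenyl member keeps the lower reaction energy from B3LYP-D3(BJ)/def2-SVP to ωB97M-V/def2-TZVP.

How often such an estimate holds was counted on some computed cases of the class; for further cases it may hold less often.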